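A: On seeing the structures, the forecaster thought of a rearrangement in which everything would happen in one cyclic motion. Here is the reaction with its labels: `CCC[C@H:9]([CH:8]=[CH2:3])[O:1][C:6](C)=[CH2:2]>>CCC/[CH:9]=[CH:8]/[CH2:3][CH2:2][C:6](C)=[O:1]`.

B: Let me read the drawing for myself. O1 joins C9 to C6. C9 carries the propyl chain and the vinyl group made of C8 and C3. C6 carries a methyl group and the methylene end C2.

A: Yes. In the product O1-C9 is lost and C2-C3 is the new bond. C6-O1 rises to a double bond, and C9-C8 rises to a double bond. C2-C6 drops to a single bond, and C8-C3 drops to a single bond. The reacting atoms form a ring of six atoms at the saddle point, and the shape on this path is a boat.

B: What did the forecaster make of the two alkyl groups?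

A: The forecaster reasoned that the methyl group on C6 would feed some electron density into the enol ether and would take a small amount off the barrier. It reasoned that the propyl group on C9 would steady some positive character on the carbon atom that gives up the oxygen. Neither group was thought to be strongly polar, so the forecaster expected the main cost to be the breaking of the carbon-oxygen bond while the new carbon-carbon bond would still be long. The boat was expected to pay for eclipsing and for poor alignment of the end orbitals, so the forecaster expected it to lie above a chair.

B: And the geometry of the saddle point?

A: The forecaster pictured the carbon-oxygen bond as clearly stretched and expected the carbon-carbon contact to remain long. It judged both bonds to be about midway between their two ends and expected a moderate release of energy, so the transition state should sit centrally along the path.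

B: Then let us go through the optimised structures, geometry to begin with. Where does the breaking bond start from?

A: The starting minimum has O1-C9 at 1.43 Å at the reactant end of the path. The saddle point has O1-C9 at 1.97 Å at the transition state. On that distance, the forecast of 1.95 Å for O1-C9 is 0.02 Å shorter than the calculated value and counts as a hit.

B: Now the other end of the ring.

A: There the optimised saddle point shows C2-C3 at 2.44 Å, and the bond ends as C2-C3 at 1.53 Å at the product end of the path. The blind forecast of 2.25 Å for C2-C3 at the transition state is 0.19 Å shorter than the calculated value.

B: Lengths of two different kinds of bond are awkward to set side by side. Is there a common measure?

A: Bond orders serve for that, with one convention to state: the bond orders are of Wiberg's kind, in the IAO basis and the charges are IAO charges, at B3LYP-D3(BJ)/def2-SVP. By that measure O1-C9 has covered 59% of the way to its product bond order at the transition state, while C2-C3 has covered 28% of the way to its product bond order. So C2-C3 is less far along than the forecaster's guess of about midway.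

B: And the four bonds that only shift their order?

A: On the oxygen side the calculation finds C6-O1 with a bond order of 1.37 and C2-C6 with a bond order of 1.49. On the allyl side it has C9-C8 with a bond order of 1.36 and C8-C3 with a bond order of 1.57.

B: What about the pair of bonds that are made and broken, as one figure?

A: In the computed bond orders, the two forming and breaking bonds have made 43% of their change in bond order on average. As for where the saddle point lies along the path, the blind forecast that the transition state would be central holds: the transition state is central.

B: That leaves the energies. Which convention applies?

A: This one: unless something else is named, an energy here is an electronic energy at ωB97M-V/def2-TZVP on geometries from B3LYP-D3(BJ)/def2-SVP in the gas phase, and a barrier is counted from the minimum at the reactant end of the path. The two minima are linked by a -19.0 kcal/mol reaction energy in electronic energy between the minima at the two ends of the path at ωB97M-V/def2-TZVP//B3LYP-D3(BJ)/def2-SVP in the gas phase.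

B: How high is the climb through the boat?

A: The calculation gives a barrier of 34.0 kcal/mol in electronic energy above the minimum at the reactant end of the path at ωB97M-V/def2-TZVP//B3LYP-D3(BJ)/def2-SVP in the gas phase. Regarding that height, the blind forecast of 31.0 kcal/mol for the barrier in electronic energy above the minimum at the reactant end of the path at ωB97M-V/def2-TZVP//B3LYP-D3(BJ)/def2-SVP in the gas phase lies 3.0 kcal/mol under the calculated value.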